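`C(c1cnc2c(cccc2c1-c1c[n:1][c:5](-[c:7]2[cH:9]ccc[c:6]2[O:3]C)[c:8]([O:4]C)c1)OC)(OCC)=O`

A methoxy-bearing benzene ring and a methoxy-bearing pyridine ring meet at the C7-C5 bond of `C(c1cnc2c(cccc2c1-c1c[n:1][c:5](-[c:7]2[cH:9]ccc[c:6]2[O:3]C)[c:8]([O:4]C)c1)OC)(OCC)=O`. Of the four atoms beside the axis, C9 bears a hydrogen, C6 bears a methoxy group, N1 is bare and C8 bears a methoxy group. No bond forms or breaks: this is the passage of two linked aromatic rings through one plane. Start and end are drawn alike, with every bond in place along the whole path. The benzene ring holds C7, C6 and C9, and the pyridine ring holds C5, N1 and C8. The ring carbon para to C5 carries a quinoline unit, which bears an ethyl ester on its pyridine ring and a methoxy group on its benzene ring; that unit stands apart from the C7-C5 axis, at the far edge of the pyridine ring. The neural network potential OrbMol v2 gave energies and structures. The drawing gives the connections and leaves the motion open. How far do the ring planes turn between the start and the end? Does the C7-C5 bond change length on the way, and does the angle at C7 open? Which atoms meet as the rings go through, and how tight does each encounter become? How tall is the barrier, and do the two ends lie level in energy? The shape along the path comes first. Going through the plane brings C6 past N1 and C9 past C8. The angle between the two ring planes moves from about 65° through 0° at the saddle to about 65°, and the torsion angle C6-C7-C5-C8 measures -179° in the transition state. The axis itself and the ring angle at C7 come next. C7-C5 runs from 1.49 Å through 1.50 Å in the transition structure to 1.49 Å, and the angle C9-C7-C5 stays at 121° throughout. The potential mimics ωB97M-V/def2-TZVPD. The contacts at the transition state, one on each edge of the pair of rings, follow. Where C6 passes N1, the nearest approach is O3···N1 at 2.55 Å. Where C9 passes C8, the nearest approach is H9···O4 at 1.98 Å. The energies complete the walk. Counting starts at the starting form, in gas-phase electronic energy. On the way from the start to the end, the molecule crosses a 9.9 kcal/mol barrier. The path began from a single starting conformer. End minus start comes to 0.7 kcal/mol, and the two count as level. Only this passage was computed, not the one that brings C6 past C8.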